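`COC(C)(C)[C:6]#[CH:4].C[S:1][OH:7]>>COC(C)(C)[C:6](=[CH2:4])[S@@:1](C)=[O:7]`

`CC(C)(c1cccc(Cl)c1)[C:6]#[CH:4].C[S:1][OH:7]>>CC(C)(c1cccc(Cl)c1)[C:6](=[CH2:4])[S@@:1](C)=[O:7]`

Each of the two reactions drawn here, read from left to right, is a syn addition of a sulfenic acid to an alkyne over five centres, giving the vinyl sulfoxide.

In both the methoxy member and the 3-chlorophenyl member the partner is the same small sulfenic acid: a sulfur, S1, carrying a methyl group and a hydroxyl group made up of O7 and H7. The reacting end of the other molecule is the same as well, a terminal alkyne in which C4 is the end carbon, with its own hydrogen, and C6 is the inner carbon. C6 is joined to a carbon that bears two methyl groups.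

In both members, C4-H7 forms, C6-S1 forms and O7-H7 breaks. The C4-C6 bond is drawn triple in the alkyne and double in the product, and the S1-O7 bond is drawn single in the sulfenic acid and double in the product.

The one change lies on the carbon with the two methyl groups, the neighbour of C6. In the methoxy member its remaining substituent is a methoxy group, joined through its oxygen. In the 3-chlorophenyl member it is a benzene ring, joined through a ring carbon, with a chlorine meta to that link. Either way the changed group stands one carbon away from C6, an atom that gains a bond, and none of the named atoms belongs to it.

Each product is a vinyl sulfoxide with a terminal methylene group: C4 carries two hydrogens, the former H7 among them, and C6 carries S1, which has kept its methyl group and O7.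

The geometries come from the gas phase for both media; no lower barrier is named where the two lie within 1.0 kcal/mol; electronic energy and the level B3LYP-D3(BJ)/def2-SVP apply to every barrier here; both members' barriers are counted from the separated molecules.

In the gas phase one finds a barrier of 4.5 kcal/mol for the methoxy member and of 3.2 kcal/mol for the 3-chlorophenyl member; the 3-chlorophenyl member's is the lower by 1.3 kcal/mol.

The methoxy member comes to a barrier of 8.2 kcal/mol in a conductor-like polarizable continuum model of acetonitrile, the 3-chlorophenyl member to one of 6.5 kcal/mol: the two lie 1.7 kcal/mol apart, and the 3-chlorophenyl member has the lower barrier.

The change from the gas phase to the conductor-like model of acetonitrile moves the methoxy member's barrier by +3.7 kcal/mol and the 3-chlorophenyl member's by +3.3 kcal/mol; the gap between the two, counted as the 3-chlorophenyl member's barrier less the methoxy member's, changes from -1.3 kcal/mol to -1.7 kcal/mol, by 0.4 kcal/mol.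

Among 274 counted pairs that 197 reactions of the class form, a barrier's move has a median size of 3.0 kcal/mol, a gap's move one of 0.3 kcal/mol, and eight of ten gaps move by no more than 0.8 kcal/mol; 119 of the pairs have a gap that is called in the gas phase: in the conductor-like model of acetonitrile the order is kept in 99 of these, turned round in none and too close to call in 20; this pair is one of those counted.

Where a further pair of the class comes in, the gap in the gas phase carries over to the conductor-like model of acetonitrile as it is, within 0.8 kcal/mol in eight cases of ten; a single barrier is another matter: its median move, 3.0 kcal/mol, is at least twice the gap's, 0.3 kcal/mol; these numbers are on the change of medium alone, not on how true the continuum model is.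

Here the gap moves by 0.4 kcal/mol, which is within the allowance of 0.8 kcal/mol; the order of the two holds, with the 3-chlorophenyl member the lower in the gas phase as in the conductor-like model of acetonitrile.

How often such an estimate holds was counted on some computed cases of the class; for further cases it may hold less often.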